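Start with what the drawing shows: `Fc1c(F)c(F)c([N:9]=[N+:2]=[N-:3])c(F)c1F.C[C:4]#[C:5]c1ccoc1>>C[c:4]1[n:3][n:2][n:9](-c2c(F)c(F)c(F)c(F)c2F)[c:5]1-c1ccoc1`. N9 is the azide nitrogen that carries the benzene ring with five fluorine atoms; N2 stands in the middle of the chain and N3 at its open end, with no substituent. On the other partner, C4 carries a methyl group and C5 a furan ring, joined through a ring carbon one atom removed from the oxygen. Two bonds form, N9-C5 and N3-C4, so the nitrogen bearing the fluorinated ring ends up joined to the carbon bearing the furan ring, and the product holds a five-membered ring with three nitrogens in a row.

The step drawn here, read from left to right, is a 1,3-dipolar cycloaddition of an azide to an alkyne.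

What has to be known next? How high does the saddle point stand, and what number does each level of theory put on it? The saddle point and the minima on both sides were optimised at B3LYP-D3(BJ)/def2-SVP; each other level named below is a single point on those structures. Here the level is B3LYP-D3(BJ)/def2-SVP in the gas phase, energies are told in electronic energy and a barrier is measured from the separated molecules, save where something else is named. The calculation on those structures yields a barrier of 12.0 kcal/mol in electronic energy above the separated molecules at B3LYP-D3(BJ)/def2-SVP in the gas phase.

What becomes of that number with the dispersion term switched off? Single points on the same structures give a barrier of 20.4 kcal/mol in electronic energy above the separated molecules at B3LYP/6-31G(d)//B3LYP-D3(BJ)/def2-SVP in the gas phase. A second basis set in that series brings a barrier of 22.0 kcal/mol in electronic energy above the separated molecules at B3LYP/def2-SVP//B3LYP-D3(BJ)/def2-SVP in the gas phase. And with the dispersion term switched on again and the basis set changed? The calculation arrives at a barrier of 10.4 kcal/mol in electronic energy above the separated molecules at B3LYP-D3(BJ)/6-31G(d)//B3LYP-D3(BJ)/def2-SVP in the gas phase. Two other levels remain to be asked. One of them returns a barrier of 16.0 kcal/mol in electronic energy above the separated molecules at PBE0-D3(BJ)/def2-TZVP//B3LYP-D3(BJ)/def2-SVP in the gas phase. The other returns a barrier of 17.4 kcal/mol in electronic energy above the separated molecules at ωB97X-D/6-311+G(d,p)//B3LYP-D3(BJ)/def2-SVP in the gas phase.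

What separates the two ends of the path at each level? For the level of the geometry, the calculation reaches a reaction energy that comes to -68.3 kcal/mol in electronic energy between the separate, relaxed molecules of the two sides at B3LYP-D3(BJ)/def2-SVP in the gas phase. Taken in the same sequence, the single points begin with a reaction energy that comes to -60.3 kcal/mol in electronic energy between the separate, relaxed molecules of the two sides at B3LYP/6-31G(d)//B3LYP-D3(BJ)/def2-SVP in the gas phase. Next stands a reaction energy that comes to -58.3 kcal/mol in electronic energy between the separate, relaxed molecules of the two sides at B3LYP/def2-SVP//B3LYP-D3(BJ)/def2-SVP in the gas phase. Then comes a reaction energy that comes to -70.3 kcal/mol in electronic energy between the separate, relaxed molecules of the two sides at B3LYP-D3(BJ)/6-31G(d)//B3LYP-D3(BJ)/def2-SVP in the gas phase. The fifth entry is a reaction energy that comes to -71.2 kcal/mol in electronic energy between the separate, relaxed molecules of the two sides at PBE0-D3(BJ)/def2-TZVP//B3LYP-D3(BJ)/def2-SVP in the gas phase. The sixth is a reaction energy that comes to -71.5 kcal/mol in electronic energy between the separate, relaxed molecules of the two sides at ωB97X-D/6-311+G(d,p)//B3LYP-D3(BJ)/def2-SVP in the gas phase.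

How much separates each barrier from the one at the geometry's own level? For the single point that opened the series, in electronic energy in the gas phase, the change from B3LYP-D3(BJ)/def2-SVP to B3LYP/6-31G(d)//B3LYP-D3(BJ)/def2-SVP raises the barrier, counted from the separated molecules, by 8.4 kcal/mol. What does the dispersion term do on its own? At B3LYP-D3(BJ)/def2-SVP, in electronic energy, the D3(BJ) dispersion term lowers the barrier, counted from the separated molecules, by 10.0 kcal/mol. With the dispersion term kept and the basis set changed, in electronic energy in the gas phase, the change from B3LYP-D3(BJ)/def2-SVP to B3LYP-D3(BJ)/6-31G(d)//B3LYP-D3(BJ)/def2-SVP lowers the barrier, counted from the separated molecules, by 1.6 kcal/mol. Two levels are still open. For the next of them, in electronic energy in the gas phase, the change from B3LYP-D3(BJ)/def2-SVP to PBE0-D3(BJ)/def2-TZVP//B3LYP-D3(BJ)/def2-SVP raises the barrier, counted from the separated molecules, by 4.0 kcal/mol. For the remaining one, in electronic energy in the gas phase, the change from B3LYP-D3(BJ)/def2-SVP to ωB97X-D/6-311+G(d,p)//B3LYP-D3(BJ)/def2-SVP raises the barrier, counted from the separated molecules, by 5.4 kcal/mol.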